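`[N-:4]=[N+:2]=[O:7].COc1ccc([C:8]#[CH:5])cc1>>COc1ccc(-[c:8]2[o:7][n:2][n:4][cH:5]2)cc1`

`[N-:4]=[N+:2]=[O:7].FC(F)(F)c1ccc([C:8]#[CH:5])cc1>>FC(F)(F)c1ccc(-[c:8]2[o:7][n:2][n:4][cH:5]2)cc1`

Taken from left to right as drawn, each of the two reactions is a 1,3-dipolar cycloaddition of nitrous oxide to an alkyne.

The 4-methoxyphenyl member and the 4-(trifluoromethyl)phenyl member have the same nitrous oxide on the left-hand side: a chain of three atoms with N2 in the middle, N4 at one end and O7 at the other. Beside it stands an alkyne with its triple bond between C5 and C8. C5 carries a hydrogen and C8 carries a phenyl ring. Each right-hand side is a single molecule, in which those five atoms form a five-membered ring that runs C8, O7, N2, N4, C5 and back to C8.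

The right-hand side has two bonds that the left-hand side lacks: O7-C8 forms, and N4-C5 forms. O7-N2 drops to a single bond. C8-C5, a triple bond on the left, is a double bond in the ring.

The one thing changed from member to member is the group on C8. In the 4-methoxyphenyl member that group is a phenyl ring carrying a methoxy group, and in the 4-(trifluoromethyl)phenyl member it is a phenyl ring carrying a trifluoromethyl group. On the left-hand side the phenyl ring sits on the alkyne carbon C8, and on the right-hand side on the ring carbon C8, an atom whose bonds change. The methoxy or trifluoromethyl group stands further off on both sides, at the position of the phenyl ring opposite the carbon bonded to C8.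

Reaction energies are ranked with their signs, the more negative being the lower, and not ranked at 1.0 kcal/mol or less apart; either member's reaction energy is a difference between the separate, relaxed molecules of the two sides: right-hand side less left-hand side; the four reaction energies are electronic energies, computed at B3LYP-D3(BJ)/def2-SVP; in the solvent model no structure is relaxed again: reactants and products stand as optimised in the gas phase.

The 4-methoxyphenyl member's reaction energy in the gas phase amounts to -46.8 kcal/mol, the 4-(trifluoromethyl)phenyl member's to -45.3 kcal/mol; the difference comes to 1.5 kcal/mol, and the lower value belongs to the 4-methoxyphenyl member.

The reaction energies in a conductor-like polarizable continuum model of acetonitrile are -47.3 kcal/mol (the 4-methoxyphenyl member) and -46.0 kcal/mol (the 4-(trifluoromethyl)phenyl member); the difference comes to 1.3 kcal/mol, and the lower value belongs to the 4-methoxyphenyl member.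

On paper, the 4-(trifluoromethyl)phenyl member's reaction forwards and the 4-methoxyphenyl member's backwards add up to an exchange, whose energy is the 4-(trifluoromethyl)phenyl member's reaction energy less the 4-methoxyphenyl member's.

The shifts from the gas phase to the conductor-like model of acetonitrile are -0.5 kcal/mol (the 4-methoxyphenyl member) and -0.7 kcal/mol (the 4-(trifluoromethyl)phenyl member); the difference between the two changes by 0.2 kcal/mol, from +1.5 kcal/mol to +1.3 kcal/mol.

The count for this class covers 30 pairs built from 31 reactions: the median sizes are 0.5 kcal/mol for the shift of a reaction energy and 0.4 kcal/mol for the change of a difference; in eight pairs out of ten the change stays at 0.7 kcal/mol or less; a lower member is named in the gas phase in 13 pairs; in the conductor-like model of acetonitrile that member stays lower in 6, gives way in none, and the call is too close in 7; the pairs counted for the class include this pair.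

If a further pair from the class is to be judged, no correction is applied: the difference in the gas phase is taken over in the conductor-like model of acetonitrile, and eight times out of ten that misses by 0.7 kcal/mol or less; the ranking is kept in 6 of 13 ranked pairs; one reaction energy alone shifts by 0.5 kcal/mol in the median, more than the 0.4 kcal/mol of a difference but short of double; the counts compare one setting with the other and give no verdict on the continuum model.

In this pair the difference changes by 0.2 kcal/mol, within the rule's 0.7 kcal/mol; in the gas phase as in the conductor-like model of acetonitrile, the lower reaction energy belongs to the 4-methoxyphenyl member.

How often such an estimate holds was counted on some computed cases of the class; for further cases it may hold less often.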